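One case from a single open-chain molecule: `C[C:2](C)=[CH:6]/[CH:4]=[CH:5]/O>>C[C:2]1(C)[CH:6]=[CH:4][CH:5]1O`. A class here gathers steps in which the same bonds change; in this step a carbon-carbon bond forms, a carbon-carbon single bond becomes a double bond and two carbon-carbon double bonds become single bonds; its fellow members are steps that start from one molecule, from a public data set, recomputed here. Of a structure only the changing bonds, and which of them have an atom in common, decide on membership; 10 non-hydrogen atoms is the largest member's size. The bond that has to be made is C2-C5, which joins the two ends of a chain of four carbons, C2, C6, C4 and C5. In the reactant, an open-chain dienol, C2-C6 and C5-C4 are the two double bonds, and the single bond C6-C4 links them. C2-C6 drops to a single bond, C5-C4 drops to a single bond, and C6-C4 rises to a double bond. At one end of the chain, C2 carries two methyl groups and no hydrogen. At the other end, C5 carries a hydroxyl group and one hydrogen. The inner atoms C6 and C4 carry one hydrogen each. As drawn, the double bond C5-C4 is trans, with the hydroxyl group and C6 on opposite sides of it. At the saddle point the reacting atoms form a ring of four atoms. The product is a cyclobutene whose new ring of four carbons closes through C2-C5: C2 now bears four carbon neighbours, and C5 bears the hydroxyl group, one hydrogen and two ring carbons. One level throughout, B3LYP-D3(BJ)/def2-SVP, gas phase, geometries and harmonic frequencies included; in this class one molecule passes through the saddle point; each barrier is taken from the minimum at the reactant end of the path. The zero-point energy is the vibrational energy left at absolute zero; the saddle point's share less the starting point's is added to the electronic barrier. This step has an electronic barrier of 40.0 kcal/mol; with zero-point energy it stands at 38.8 kcal/mol: a correction of -1.2 kcal/mol. Counted over 344 of the class's steps, the correction has a median of -1.3 kcal/mol; the middle four fifths reach from -1.8 kcal/mol to -0.8 kcal/mol; the step told here lies inside that range. With only the electronic barrier of a further step in hand: take off 1.3 kcal/mol, keep 0.5 kcal/mol as margin; at least four of five counted steps lay inside. Checked on this step itself: 38.7 kcal/mol from the rule, 38.8 kcal/mol from the calculation, a distance of 0.1 kcal/mol, inside the margin.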